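A: Read the reactant `[H]/[N:1]=[C:7](\C)[N:5](N)[CH:3](C)C` as drawn. C7 carries a methyl group and sits between two nitrogens. N1 is the imine nitrogen, with one hydrogen, double-bonded to C7. N5 is single-bonded to C7 and bears an amino group and the isopropyl carbon C3, which has two methyl groups and one hydrogen.

B: And the product `C/[C:7](=[N:5]/N)[NH:1][CH:3](C)C`?

A: There the isopropyl group stands on N1, which keeps its hydrogen. C3-N5 breaks and C3-N1 forms. N1-C7 drops to a single bond, and C7-N5 rises to a double bond. The amino group stays on N5, and no hydrogen changes place.

B: So four atoms, C3, N5, C7 and N1, make up the ring of the transition state. What would one expect of it from the structures alone?

A: The forecaster reasoned that C3 would have to be partly bonded to both nitrogens at once in a tight four-centre arrangement. It reasoned that a secondary carbon could carry positive charge, and that the two nitrogens could share the negative charge left behind. The forecaster thought this should ease the shift, but that both partial bonds would be long and poorly aligned with the nitrogen lone pairs, so the barrier should stay high.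

B: And between the two partial bonds?

A: The forecaster argued that the product should gain conjugation between the new double bond and the amino nitrogen. The forecaster concluded that the bond to N1 would be somewhat more developed than the one to N5, so that the breaking bond should be slightly further along and a little longer.

B: Then to the saddle point. What are the two distances to the isopropyl carbon?

A: In the calculated geometry, C3-N1 at the transition state, 2.26 Å, is shorter than C3-N5, 2.32 Å. On the breaking bond: the blind forecast of 2.10 Å for C3-N5 at the transition state is 0.22 Å shorter than the calculated value. On the forming bond: the forecast of 2.06 Å for C3-N1 is 0.20 Å shorter than the calculated value.

B: Distances alone do not say how far a bond has changed. What measure do you use?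

A: A word on the measure: the bond orders are of Wiberg's kind, in the IAO basis and the charges are IAO charges, at B3LYP-D3(BJ)/def2-SVP on the data set's geometries. The calculation gives a bond order of 0.34 for C3-N5 at the transition state and a bond order of 0.34 for C3-N1. On how far each has come: C3-N5 has made 65% of its change in bond order, and C3-N1 has made 35% of its change in bond order.

B: How does that compare with what was said beforehand?

A: On the two changing bonds: the blind forecast that C3-N5 would be further along than C3-N1 at the transition state holds: C3-N5 is further along than C3-N1 at the transition state. On the position of the saddle point: the transition state is central.

B: What of the amidine backbone at that point?

A: The calculation gives a bond order of 1.49 for N1-C7 at the transition state and a bond order of 1.44 for C7-N5.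

B: The charge question was raised. Where does the charge sit?

A: The calculation puts a charge of 0.06 e on C3, beside a charge of -0.51 e on N1 and a charge of -0.30 e on N5.

B: Now the energies. By what convention?

A: The convention is this: unless something else is named, an energy here is an electronic energy at B3LYP-D3/TZVP in the gas phase, and a barrier is counted from the reactant as the data set optimised it on its own. The RGD1 data set gives the energies, at B3LYP-D3/TZVP; ours, on the set's geometries, are the bond orders and charges, at B3LYP-D3(BJ)/def2-SVP; the set assigned the saddle point to this reaction with a trained classifier, and it reports no path followed from it at a DFT level. The data set lists this step in the opposite direction: the side told here as the reactant is the one that it lists as the product, and the barrier told here is counted from the data set's own energies of the saddle point and of that side.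

B: How high is the climb?

A: The calculation gives a barrier of 63.5 kcal/mol in electronic energy at B3LYP-D3/TZVP in the gas phase (above the reactant as the data set optimised it on its own). On the barrier: the blind forecast of 47.0 kcal/mol for the barrier in electronic energy at B3LYP-D3/TZVP in the gas phase (above the reactant as the data set optimised it on its own) lies 16.5 kcal/mol under the calculated value.

B: How do the two sides compare?

A: The calculation gives a reaction energy in electronic energy at B3LYP-D3/TZVP in the gas phase (between the molecules of the two sides, each as the data set optimised it on its own) that comes to -4.8 kcal/mol.

B: And the way back?

A: For the back reaction the calculation gives a 68.3 kcal/mol reverse barrier in electronic energy at B3LYP-D3/TZVP in the gas phase (above the product as the data set optimised it on its own).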